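`CCC/[C:4](C)=[S+:8]/[O-:5].C[C:6]#[CH:9]`

The question is what path the two reactants of this step take to their ring, and how high its barrier stands. Five atoms make up the ring in which the bonds change: C4, S8, O5, C9 and C6. The step as drawn is `CCC/[C:4](C)=[S+:8]/[O-:5].C[C:6]#[CH:9]>>CCC[C@@:4]1(C)[S:8][O:5][CH:9]=[C:6]1C`. As drawn, from left to right, this step is a 1,3-dipolar cycloaddition of a sulfine (a thiocarbonyl oxide) to an alkyne. In what follows, bond orders are Wiberg bond orders in the IAO basis.

In the sulfine `CCC/[C:4](C)=[S+:8]/[O-:5]`, C4 carries a methyl group and a propyl chain and is double-bonded to S8. S8 bears the positive formal charge and is joined to O5, which bears the negative one. In the alkyne `[CH:9]#[C:6]C`, C6 carries a methyl group, C9 carries a hydrogen, and the two are joined by a triple bond. The two reactants are drawn as separate molecules, and the product `CCC[C@@:4]1(C)[S:8][O:5][CH:9]=[C:6]1C` is one molecule with no formal charges. Its ring runs C4, S8, O5, C9, C6 and back to C4. Two bonds form on the way there: C4-C6 joins the carbon of the sulfine to the methyl-bearing end of the alkyne, and O5-C9 joins the oxygen to the end that carries the hydrogen. C4-S8 drops to a single bond. C6-C9 is triple in the alkyne and double in the ring. On both sides of the drawing, S8 is bonded to C4 and to O5. In the product, C4 bears the methyl group, the propyl chain, S8 and C6, and C9 keeps its hydrogen.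

Energies now enter the answer: energies are given in electronic energy at B3LYP-D3(BJ)/def2-SVP in the gas phase, unless something else is named, and a barrier is counted from the complex of the two partners. Take the atom pairs C4 and C6, and O5 and C9, from the reactant end of the path. 26% into the stretch of the path in which the bonds change, the electronic energy at B3LYP-D3(BJ)/def2-SVP in the gas phase stands at 22.3 kcal/mol above the complex of the two partners; C4-C6 is 2.42 Å long (bond order 0.19), O5-C9 is 2.18 Å long (0.22).

Where does the transition state lie? The transition state comes at 38% of the stretch of the path in which the bonds change. Judged by how far the bond changes have come, the transition state is early.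

How high does it stand? Its height comes out as a 24.1 kcal/mol barrier in electronic energy above the complex of the two partners at B3LYP-D3(BJ)/def2-SVP in the gas phase. Beside it stands a 31.6 kcal/mol barrier in electronic energy above the complex of the two partners at ωB97M-V/def2-TZVP//B3LYP-D3(BJ)/def2-SVP in the gas phase. The path has a single stage.

The atoms to look at next are again C4 and C6, and O5 and C9. 97% into the stretch of the path in which the bonds change, the electronic energy at B3LYP-D3(BJ)/def2-SVP in the gas phase stands at 33.2 kcal/mol below the complex of the two partners; C4-C6 is 1.67 Å long (bond order 0.92), O5-C9 is 1.42 Å long (1.01). The point at 97% of that stretch is not the path's end: its energy stands 16.8 kcal/mol above the minimum at the product end of the path. The calculation gives a -50.0 kcal/mol reaction energy in electronic energy between the minima at the two ends of the path at B3LYP-D3(BJ)/def2-SVP in the gas phase. The def2-SVP basis is too small for the bonds of oxidised sulfur. This step's reaction energy is better taken from ωB97M-V/def2-TZVP, which on the same geometries gives -41.2 kcal/mol.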